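Which bonds change in the step `C[N@+:9](c1ccc(F)cc1)([CH2:4][C:6]#[CH:8])[O-:5]>>C[N:9](c1ccc(F)cc1)[O:5][CH:8]=[C:6]=[CH2:4]`, and how high is its barrier?

The bond C8-O5 has to be made and the bond C4-N9 has to be broken. As drawn, from left to right, this step is a [2,3] shift of propargylamine N-oxides to O-allenyl hydroxylamines.

The reactant is a neutral molecule with two formal charges: N9 carries the positive charge and O5, bonded to it, the negative charge. N9 is drawn as a stereocentre with four substituents: O5, a methyl group, a phenyl ring with fluorine para to the nitrogen, and the methylene carbon C4. C4 is bonded to C6, and C6 is joined by a triple bond to the terminal carbon C8, which bears one hydrogen. Five atoms lead from O5 through N9, C4 and C6 to C8, and the two end atoms of this chain are the ones that become bonded.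

In the product, C8-O5 is the new bond and C4-N9 is lost, which leaves N9 with three substituents and removes both formal charges. C6-C4 rises to a double bond, and C8-C6, triple in the reactant, is drawn double. C6 now stands between two double bonds, C4 is a terminal methylene carbon, and C8 bears O5 and one hydrogen.

Harmonic frequencies, geometries and energies all come from B3LYP-D3(BJ)/def2-SVP, gas phase; both barriers are heights above the reactant at its lowest located minimum; throughout this class one molecule passes through the saddle point.

Vibrations keep half a quantum each even at absolute zero: the zero-point energy; its change on the way to the saddle point goes into the barrier.

The electronic barrier of this step, 12.9 kcal/mol, becomes 11.1 kcal/mol with zero-point energy: the correction amounts to -1.8 kcal/mol.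

-1.7 kcal/mol is the median correction over 36 of the class's steps, and -1.8 kcal/mol to -1.6 kcal/mol holds four in five of them; the step told here lies at the lower end of that range.

With 1.7 kcal/mol taken off, the electronic barrier met the barrier with zero-point energy within 0.1 kcal/mol in at least four of five counted steps; the same serves for a further step of the class.

Checked on this step itself: 11.2 kcal/mol from the rule, 11.1 kcal/mol from the calculation, a distance of 0.1 kcal/mol, inside the margin.

How often such an estimate holds was counted on some computed cases of the class; for further cases it may hold less often.

On the same geometries the more reliable ωB97M-V/def2-TZVP gives this step an electronic barrier of 23.1 kcal/mol.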